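Bonds to sort out, reading `COc1ccccc1[SiH2:7][C:4](C)=[O:3]>>COc1ccccc1[SiH2:7][O:3][C:4]C` from left to right: Si7-O3 has to be made, and Si7-C4 has to be broken. The step drawn here, read from left to right, is a 1,2-shift of silicon from carbon to oxygen in an acylsilane. In the reactant, Si7 has four neighbours: two hydrogens, an aryl carbon and the acyl carbon C4. C4 is the carbonyl carbon: it carries a methyl group, is double-bonded to O3 and has Si7 as its third partner. O3 is terminal here, with C4 as its one neighbour. The aryl group is a benzene ring with a methoxy group on the ring carbon next to the one bonded to Si7. Si7 passes from C4 to O3. In the product, O3 is a two-coordinate oxygen bridging Si7 and C4. C4-O3 drops to a single bond. C4 ends up with two neighbours as drawn, O3 and the methyl carbon, and bears no hydrogen: it is a neutral carbene carbon. Neither side of the drawing has a formal charge. The barriers told here are electronic energies, all at B3LYP-D3(BJ)/def2-SVP; as its zero a barrier has the reactant at its lowest located minimum; nothing was optimised in a solvent model: the gas-phase geometries are kept, and the energy in such a model is computed on them as they are. This step's barrier is 38.3 kcal/mol in the gas phase and 38.4 kcal/mol in a conductor-like polarizable continuum model of toluene: a change of +0.1 kcal/mol. Across the 105 steps counted in this class, the median of the shifts is +0.5 kcal/mol, and +0.1 kcal/mol to +0.9 kcal/mol is the span of eight in ten; this step belongs to those counted and lies at the lower edge of that span. Should a further step of the class come up, its barrier in the gas phase plus 0.5 kcal/mol stands for the one in the conductor-like model of toluene; the margin on that is 0.4 kcal/mol, the span's greatest distance from the median; no error of a continuum model is in that margin, only the spread of the shift; more than half of the median shift is margin here (0.4 kcal/mol of 0.5 kcal/mol): the direction carries to a further step, the size much less so. Taking this step as the case, 38.3 kcal/mol plus 0.5 kcal/mol is 38.8 kcal/mol; computed in the conductor-like model of toluene, the barrier is 38.4 kcal/mol, a distance of 0.4 kcal/mol, inside the margin; the barrier in the gas phase, left as it is, lies 0.1 kcal/mol from the value computed in the conductor-like model of toluene: nearer than the rule's estimate.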